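The step as drawn is `C[C:3]#[N+:9][N-:7][C:2](c1ccncc1)=[O:5]>>C[c:3]1[n:9][n:7][c:2](-c2ccncc2)[o:5]1`. The step drawn here, read from left to right, is a ring closure of an N-acyl nitrile imine to a 1,3,4-oxadiazole. C3 carries a methyl group, and C2 carries a pyridine ring, attached through the ring carbon opposite the ring nitrogen. C2 is also a carbonyl carbon, with O5 as its oxygen. The reactant is an open chain of five atoms in the order C3, N9, N7, C2, O5, with a triple bond between C3 and N9. It bears a formal positive charge on N9 and a formal negative charge on N7. The product is a five-membered ring with no formal charges, in which O5 lies between C2 and C3. The new bond C3-O5 joins the two ends of the chain. C3 has two neighbours in the reactant, the methyl carbon and N9, and three in the product, where O5 is the third. O5 has one neighbour in the reactant and two in the product. C2-O5 drops to a single bond. N7-C2 rises to a double bond. C3-N9, triple in the reactant, is a double bond in the product when its ring is drawn with localised bonds. Every structure stays as optimised in the gas phase; a solvent model changes the energy alone; the level is B3LYP-D3(BJ)/def2-SVP throughout, and the kind of energy is electronic; a barrier is counted from the reactant at its lowest located minimum. This step has a barrier of 7.1 kcal/mol in the gas phase and one of 8.8 kcal/mol in a conductor-like polarizable continuum model of acetonitrile: the change of medium shifts the barrier by +1.7 kcal/mol. Across the 134 steps counted in this class, eight of ten shifts lie from +0.6 kcal/mol to +1.9 kcal/mol, around a median of +1.5 kcal/mol; this step belongs to those counted and lies within that span. As for a further step of this class, the estimate of the barrier in the conductor-like model of acetonitrile is the value in the gas phase plus 1.5 kcal/mol; the margin on that is 0.9 kcal/mol, the farthest that the span runs from its median; the margin speaks of the shift alone and leaves open whether the continuum model is right; more than half of the median shift is margin here (0.9 kcal/mol of 1.5 kcal/mol): the direction carries to a further step, the size much less so. With this step's own numbers the rule reads 7.1 kcal/mol plus 1.5 kcal/mol, or 8.6 kcal/mol, and the calculation in the conductor-like model of acetonitrile has 8.8 kcal/mol, and that leaves 0.2 kcal/mol, inside the margin; without the 1.5 kcal/mol of the rule the gap is 1.7 kcal/mol.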